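Question: how high is the barrier of this step, and what does its transition state look like?

The forecaster could see the structures, the bonds that change, the level and the medium; it could see no number of the calculation. The step as drawn is `C[S@:3](=[O:6])[CH2:8]/[CH:7]=[CH:1]/c1ccccc1Cl>>C[S:3][O:6][C@H:1](c1ccccc1Cl)[CH:7]=[CH2:8]`. As drawn, from left to right, this step is a [2,3]-sigmatropic rearrangement of an allylic sulfoxide or selenoxide (the Mislow-Evans type).

Reading the structures, the sulfur S3 carries a methyl group and the oxygen O6, and it is bonded to the methylene carbon C8. C8 is joined to C7, and C7 is double-bonded to C1, which bears the ortho-chlorophenyl ring. In the product O6 links S3 to C1, and the double bond stands at the chain end. So C1-O6 forms and C8-S3 breaks. In the same step C1-C7 drops to a single bond, C7-C8 rises to a double bond and S3-O6 drops to a single bond. The atoms S3, O6, C1, C7 and C8 are the reacting atoms, and they form a ring of five atoms at the transition state.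

The forecaster reasoned that conjugation of the aryl ring with the alkene would be lost in the product. It reasoned that the step should therefore be uphill. The forecaster argued that the sulfoxide end should be the more stable one. The forecaster thought that the ortho-chlorophenyl group could stabilise partial positive character at C1 during the oxygen's approach. That help should reach the transition state and should miss the product. The forecaster concluded that the barrier should lie somewhat above that of an unsubstituted allyl sulfoxide. The forecaster reasoned that an uphill step should have a transition state shifted toward the product. It pictured C8-S3 as clearly stretched and C1-O6 as already fairly short. It concluded that the transition state would be late.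

Now the calculation. Unless the sentence names something else, read every energy as electronic energy at ωB97M-V/def2-TZVP on geometries from B3LYP-D3(BJ)/def2-SVP in the gas phase and every barrier as measured from the minimum at the reactant end of the path. For the two ends of the path the calculation has a reaction energy of 2.1 kcal/mol between the minima at the two ends of the path, in electronic energy at ωB97M-V/def2-TZVP//B3LYP-D3(BJ)/def2-SVP in the gas phase. For the height of the saddle point, keeping the structures of the saddle point and of the minima on both sides as B3LYP-D3(BJ)/def2-SVP gave them, the barrier in electronic energy above the minimum at the reactant end of the path in the gas phase is 11.8 kcal/mol at B3LYP-D3(BJ)/def2-SVP, 19.4 kcal/mol at M06-2X/6-31G(d), 22.6 kcal/mol at PBE0-D3(BJ)/def2-TZVP, 18.2 kcal/mol at ωB97X-D/def2-SVP and 24.8 kcal/mol at ωB97M-V/def2-TZVP. The blind forecast of 23.0 kcal/mol for the barrier in electronic energy above the minimum at the reactant end of the path at ωB97M-V/def2-TZVP//B3LYP-D3(BJ)/def2-SVP in the gas phase lies 1.8 kcal/mol under the calculated value and counts as a hit.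

Next comes the geometry of the saddle point. The breaking bond starts from a C8-S3 distance of 1.90 Å at the reactant end of the path and stands at a C8-S3 distance of 2.58 Å at the transition state. The forecast of 2.40 Å for C8-S3 is 0.18 Å shorter than the calculated value. The new carbon-oxygen bond shows a C1-O6 distance of 1.44 Å at the product end of the path, set against a C1-O6 distance of 2.06 Å at the transition state. The forecast of 2.00 Å for C1-O6 is 0.06 Å shorter than the calculated value and counts as a hit.

Bond orders and charges describe the same structure in another way. Bond orders are Wiberg bond orders in the IAO basis and charges are IAO charges, at B3LYP-D3(BJ)/def2-SVP. The saddle point carries a C1-O6 bond order of 0.36 at the transition state and a C8-S3 bond order of 0.28. Alongside them stand a C7-C8 bond order of 1.56, a C1-C7 bond order of 1.35 and an S3-O6 bond order of 1.15. The sulfur centre pairs S3 with a charge of 1.03 e at the reactant end of the path with S3 with a charge of 0.63 e at the transition state. The oxygen pairs O6 with a charge of -0.86 e at the reactant end of the path with O6 with a charge of -0.68 e at the transition state.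

How far has each bond come? C1-O6 has covered 37% of the way to its product bond order, and C8-S3 has covered 64% of the way to its product bond order. Setting the pair side by side, at the transition state, C8-S3 is further along than C1-O6. For the pair as a whole, on average the two forming and breaking bonds stand at 51% of their change in bond order at the transition state, and the structure has a synchronicity of 0.72 at the transition state. As for the course of the step, the path runs in one stage. The blind forecast that the transition state would be late does not hold: the transition state is central.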